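The bonds to make and break sit in `C#CC1=CC[O:3][CH2:9]1>>C#CC1=CC[O+:3]=[C-:9]1.[H][H]`: H9a-H9b forms, C9-H9a breaks and C9-H9b breaks. A class means here the same pattern of bonds that form, break or change their order, between the same elements; its members are steps of two public data sets, computed anew. What are you looking at on the left? The reactant is a dihydrofuran that carries an ethynyl group: a five-membered ring of four carbons and the oxygen O3, with one carbon-carbon double bond inside it. The ethynyl group stands on one end of that ring double bond, and it is a carbon-carbon triple bond ending in a hydrogen. The other end of the ring double bond bears one hydrogen and leads on to a ring methylene carbon. That methylene carbon is joined to O3, an ether oxygen with two single bonds. Which carbon is C9, then? It is the second ring methylene carbon, and H9a and H9b are its two hydrogens. What sits at C9 beyond those hydrogens? O3 on one side, and on the other the ring carbon that bears the ethynyl group. Notice that both hydrogens come from one and the same carbon. The reacting atoms are four: C9, O3, H9a and H9b. At the saddle point, three of these four form a ring, and a bond that changes lies outside it. And what is new on the right? H9a and H9b are now one molecule of dihydrogen, the second product. In the other product O3-C9 rises to a double bond, O3 bears a formal positive charge, and C9 bears a formal negative charge and no hydrogen. Both barriers are electronic energies in the gas phase, counted from the minimum at the reactant end of the path, on geometries from B3LYP-D3(BJ)/def2-SVP. 89.9 kcal/mol at M06-2X/def2-TZVP, 87.0 kcal/mol at ωB97M-V/def2-TZVP: this step's barrier moves by -2.9 kcal/mol between the two. Among the 75 steps of its class computed alike the median move is -2.8 kcal/mol; between -3.0 kcal/mol and -2.5 kcal/mol lie eight of ten: this step lies inside that span. The barrier at M06-2X/def2-TZVP with the class's median added came within 0.3 kcal/mol of the barrier at ωB97M-V/def2-TZVP in eight of ten or more of these steps: allow for as much on a next step of the class. On this step itself 89.9 kcal/mol with the median added gives 87.1 kcal/mol, 0.1 kcal/mol from the 87.0 kcal/mol at ωB97M-V/def2-TZVP: within that allowance; with nothing added the two barriers lie 2.9 kcal/mol apart; this step is one of the 75 steps counted.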